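I read a result like this the way I read a scheme on the board: structures first. At the reactant end of the path the molecule is an open chain, and the one ring it holds is the aryl ring with its five fluorines. The reaction as drawn is `C[C:3]#[N+:6][N-:2][C:9](c1c(F)c(F)c(F)c(F)c1F)=[O:8]>>C[c:3]1[n:6][n:2][c:9](-c2c(F)c(F)c(F)c(F)c2F)[o:8]1`.

The step drawn here, read from left to right, is a ring closure of an N-acyl nitrile imine to a 1,3,4-oxadiazole.

Go along the chain on the left. C3 carries a methyl group and a triple bond to N6. N6 carries the formal plus charge and N2 the formal minus charge. N2 is bonded to C9, the carbonyl carbon. C9 holds O8 as its double-bonded oxygen and also carries the aryl ring. C3 and O8 stand at the two ends of the chain of five atoms C3, N6, N2, C9 and O8.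

On the right both formal charges are gone. The product holds a new five-membered ring, with the methyl group on one ring carbon and the aryl ring on another.

In the drawing one bond forms, C3-O8, and none breaks. In the ring as drawn, C9-O8 drops to a single bond, N2-C9 rises to a double bond and C3-N6 drops to a double bond. The carbon-fluorine bonds stay as they are, and the methyl group stays on C3.

That leaves the path itself to read, and the scale to fix. Unless something else is named, an energy here is an electronic energy at B3LYP-D3(BJ)/def2-SVP in the gas phase, and a barrier is counted from the minimum at the reactant end of the path. The bond orders are of Wiberg's kind, in the IAO basis.

Where does the transition state lie? The transition state comes at 26% of the stretch of the path in which the bonds change. Judged by how far the bond change has come at the transition state, 16% (under 40% early, over 60% late), the transition state is early; the per cent of the stretch says where it lies on the way, which is another measure.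

How high is the barrier at that transition state? In the calculation the climb comes out as a 7.5 kcal/mol barrier in electronic energy above the minimum at the reactant end of the path at B3LYP-D3(BJ)/def2-SVP in the gas phase. Beside it stands a 5.4 kcal/mol barrier in electronic energy above the minimum at the reactant end of the path at ωB97M-V/def2-TZVP//B3LYP-D3(BJ)/def2-SVP in the gas phase.

Now the bond to watch is C3-O8, the new link between the two ends of the chain. How far along is C3-O8 near the middle of the stretch? At 48% of the stretch of the path in which the bonds change the electronic energy at B3LYP-D3(BJ)/def2-SVP in the gas phase is 5.6 kcal/mol above the minimum at the reactant end of the path, with C3-O8 at 2.06 Å (bond order 0.41). And where does C3-O8 reach its halfway mark? C3-O8 is half changed at 61% of the stretch of the path in which the bonds change.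

Then, for C3-O8 once more, at 95% of the stretch of the path in which the bonds change the electronic energy at B3LYP-D3(BJ)/def2-SVP in the gas phase is 20.5 kcal/mol below the minimum at the reactant end of the path, with C3-O8 at 1.49 Å (bond order 0.98). The point at 95% of that stretch is not the path's end: its energy stands 10.6 kcal/mol above the minimum at the product end of the path. For the step as drawn, the calculation finds a reaction energy of -31.1 kcal/mol in electronic energy between the minima at the two ends of the path at B3LYP-D3(BJ)/def2-SVP in the gas phase. With the geometries unchanged, a better level, ωB97M-V/def2-TZVP, gives this step a reaction energy of -38.3 kcal/mol.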